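`c1ccc(-c2nc3s[cH:8][c:9](-[c:6]4[cH:1]ccc[c:10]4[Cl:2])[n:4]3[cH:3]2)cc1`

The bond C6-C9 is the part that moves, and you asked what it takes to swing the chlorine-bearing ring around it. Here is the molecule: `c1ccc(-c2nc3s[cH:8][c:9](-[c:6]4[cH:1]ccc[c:10]4[Cl:2])[n:4]3[cH:3]2)cc1`. A neural network potential, OrbMol v2, supplied both geometries and energies. Begin by reading the drawing from the moving bond outward. C6 belongs to a six-membered carbon ring, and the chlorine Cl2 sits on C10 of that ring. C9 belongs to a five-membered ring that also holds a sulfur atom. That ring shares the bond at N4 with a second five-membered ring, and the second ring carries an unsubstituted phenyl group at its far end. H3 sits on the carbon bonded to N4. What happens here is a rotation about the bond between two aromatic rings, by way of the flat form. Around C6-C9, N4 belongs to a fused ring, C8 bears a hydrogen, C10 bears a chlorine and C1 bears a hydrogen. Going through the plane brings C10 past C8 and C1 past N4. A second flat form, C10 beside N4, was left out.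

The drawing leaves several things open. How far do the two ring planes turn on the way up? How near do Cl2 and H8 come, and how near do the hydrogens on the other edge come? Does the hinge itself give way at all? What does the trip cost, and do the two ends sit level?

Take the shape first. At the top of the barrier the angle between the two ring planes comes to 0°; it is about 50° in the starting form and about 50° in the final form. At the top of the barrier the torsion angle C10-C6-C9-N4 comes to 180°. Now read the two edges. On the edge where C10 faces C8, the closest contact at the top of the barrier is Cl2···H8 at 2.33 Å. Where C1 passes N4, the nearest approach is H1···H3 at 1.71 Å. Then look at the hinge. At the top of the barrier C6-C9 comes to 1.48 Å; it is 1.47 Å in the starting form and 1.47 Å in the final form. The angle C6-C9-N4 goes from 120° in the starting form to 123° at the top of the barrier and to 120° in the final form. The potential was fitted to reproduce ωB97M-V/def2-TZVPD. With the shape in hand, turn to the energies along this path. All is gas phase and electronic energy, with the starting minimum as the zero. The climb to the top costs a barrier of 7.6 kcal/mol. Only one starting conformer was followed. Last, compare the two ends of the path, which carry identical bonds. End minus start comes to 0.0 kcal/mol, and the two count as level.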